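Student: Here is the reaction, `n1c(cc(OCc2onc(C(=O)OCC)c2)c2c1cc(c[c:1]2[Cl:5])Cl)C(F)(F)F.c1ccc[n-:7]1>>c1c(COc2c3[c:1](cc(cc3nc(C(F)(F)F)c2)Cl)-[n:7]2cccc2)onc1C(OCC)=O.[Cl-:5]`; how high is its barrier, and what do the two changing bonds look like at the saddle point?

A forecaster shown only these structures would call the site at C1 only moderately activated. The forecaster reasoned that charge pushed into the ring could reach the ring nitrogen through the fusion and would gain from the trifluoromethyl group nearby. The second chlorine was expected to add a small inductive pull. The alkoxy group at the peri position was expected to donate electrons and to make the incoming ring twist. The forecaster judged pyrrolide a weak nucleophile that would be soft and well delocalised. The forecaster concluded that the moderate activation, the weak nucleophile and the peri group would all weigh on the barrier. Chloride was expected to leave far more readily than pyrrolide. The forecaster pictured the new bond as largely formed at the saddle point, and it thought the old bond would be stretched short of breaking.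

Now look at the drawn structures with me. C1 bears Cl5 and stands in a benzene-type ring that carries a second chlorine. The ring fused to it holds one nitrogen, a trifluoromethyl group and an ether oxygen. That oxygen links through a methylene group to a five-membered ring with an ethyl ester group. The pyrrolide carries its negative charge on N7. In the products N7 is bonded to C1 and Cl5 stands alone as chloride. C1-N7 forms and C1-Cl5 breaks.

In kind, the step is an attack by an anionic nucleophile on a halogen-bearing aromatic carbon.

OrbMol v2 (a neural network potential) supplied structures and energies. Counting starts at the complex of the two partners, with gas-phase free energy (1 atm, 298 K, Grimme's treatment of low modes), except where stated.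

Overall this step has a -34.4 kcal/mol reaction energy from the first minimum to the last, the products staying together as one complex. The saddle point gives a 15.2 kcal/mol barrier. The blind forecast of 20.0 kcal/mol for the barrier proved 4.8 kcal/mol too high. The path was followed from a single initial conformer.

Now let us look at the two bonds themselves. Bond orders (Wiberg) and charges stem from GFN2-xTB. For the new bond, the product has C1-N7 measuring 1.42 Å at the path's product end. The saddle point shows a C1-N7 bond order of 0.37 in the transition state and C1-N7 measuring 2.05 Å at the saddle point. The guess of 1.85 Å for C1-N7 was 0.20 Å too short.

Turn to the old bond, where the reactant has C1-Cl5 measuring 1.74 Å at the reactant end of the path. The optimised saddle point carries a C1-Cl5 bond order of 0.94 at the transition state and C1-Cl5 measuring 1.77 Å in the transition structure. The guess of 2.10 Å for C1-Cl5 came out 0.33 Å too long. The potential was built to copy ωB97M-V with def2-TZVPD. The energy of the saddle point was lowered by three tenths of a kcal/mol, a correction fitted to DFT on like steps.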